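The frontier orbital energies of the two molecules in `[CH2:3]=[NH+:9][CH2-:6].CO/[CH:5]=[CH:4]/C=O>>CO[C@@H:5]1[CH2:3][NH:9][CH2:6][C@H:4]1C=O` are the place to begin: partner A is `[CH2:3]=[NH+:9][CH2-:6]`, which bears C3, C6 and N9, and partner B is `CO/[CH:5]=[CH:4]/C=O`, which bears C4 and C5. The step drawn here, read from left to right, is a 1,3-dipolar cycloaddition of an azomethine ylide to an alkene. Partner A has the HOMO of partner A at -4.3 eV at B3LYP-D3(BJ)/def2-SVP and the LUMO of partner A at 0.1 eV at B3LYP-D3(BJ)/def2-SVP. Partner B has the HOMO of partner B at -6.7 eV at B3LYP-D3(BJ)/def2-SVP and the LUMO of partner B at -1.4 eV at B3LYP-D3(BJ)/def2-SVP. Two pairings of an occupied with an empty orbital are open between them, so which pairing has the narrower gap? The gap from the HOMO of partner A to the LUMO of partner B at B3LYP-D3(BJ)/def2-SVP, 2.9 eV, is smaller than the gap from the HOMO of partner B to the LUMO of partner A at B3LYP-D3(BJ)/def2-SVP, 6.8 eV.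

The drawn structures state what has to change. In partner A, C3 is doubly bonded to N9, which bears one hydrogen and a formal positive charge, and C6 bears a formal negative charge. In partner B, C5 carries the methoxy group and C4 carries the formyl group, and these two carbons share the double bond. Two bonds form, C3-C5 and C6-C4, and they close a ring of five atoms. C5-C4 drops to a single bond, and so does C3-N9. The product is a neutral ring amine with the methoxy group still on C5 and the formyl group still on C4.

How long are the two new bonds at the saddle point? The optimised structure, which is endo with the formyl group s-cis to the reacting double bond beside it, has C3-C5 at 2.43 Å and C6-C4 at 2.80 Å at the transition state. For comparison, the product has C3-C5 measuring 1.57 Å at the product end of the path and C6-C4 measuring 1.57 Å. The saddle point has a single imaginary frequency of 162i cm-1. How is that motion shared out? Of the stretching of the two forming bonds in the imaginary mode, C3-C5 makes up 82%, and of the stretching of the two forming bonds in the imaginary mode, C6-C4 makes up 18%.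

Bond orders give a second measure of position along the path. The charges are IAO charges and the bond orders are of Wiberg's kind, in the IAO basis, at B3LYP-D3(BJ)/def2-SVP. How far has each new bond come? The calculation assigns C3-C5 with a bond order of 0.25 at the transition state and C6-C4 with a bond order of 0.10. C3-C5 has made 25% of its change in bond order, and C6-C4 has made 11% of its change in bond order. The two forming bonds have made 18% of their change in bond order on average. Within the partners, the same structure has C5-C4 with a bond order of 1.49, C3-N9 with a bond order of 1.33 and N9-C6 with a bond order of 1.42. The saddle point is early.

Which partner gives electrons at this point? Partner A has given up 0.21 e of charge at the transition state, and partner B has taken up 0.21 e of charge at the transition state.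

The energies come next, and here the level is PBE0-D3(BJ)/def2-TZVP//B3LYP-D3(BJ)/def2-SVP in the gas phase, energies are told in electronic energy and a barrier is measured from the complex of the two partners, save where something else is named. What does it cost to bend each partner into shape? The electronic distortion energy of partner A at B3LYP-D3(BJ)/def2-SVP in the gas phase, 3.9 kcal/mol, is smaller than that of partner B, 6.2 kcal/mol. Set against that cost is an electronic interaction energy of -19.6 kcal/mol between the two distorted partners at the transition state at B3LYP-D3(BJ)/def2-SVP in the gas phase.

How high is the barrier? The barrier in electronic energy above the complex of the two partners in the gas phase, always with the saddle point and the minima on both sides as optimised at B3LYP-D3(BJ)/def2-SVP, comes to 1.7 kcal/mol at B3LYP-D3(BJ)/def2-SVP, -1.1 kcal/mol at M06-2X/6-31G(d), 1.9 kcal/mol at ωB97X-D/6-311+G(d,p), 3.1 kcal/mol at ωB97X-D/def2-SVP and 0.0 kcal/mol at PBE0-D3(BJ)/def2-TZVP. And where does the step end? The path arrives at a -53.9 kcal/mol reaction energy between the minima at the two ends of the path, in electronic energy at PBE0-D3(BJ)/def2-TZVP//B3LYP-D3(BJ)/def2-SVP in the gas phase.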